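On the board we have the whole step: `c1cncc(-c2cnnn2-c2cc[c:2]([I:1])cc2)c1.[Cu:3]<-1(<-[n]2c(cc(C(C)(C)C)cc2)-c2[n]1ccc(c2)C(C)(C)C)[N:4]1CCCC1=O>>[Cu:3]<-1(<-[n]2ccc(cc2-c2cc(cc[n]12)C(C)(C)C)C(C)(C)C)([I:1])([N:4]1CCCC1=O)[c:2]1ccc(cc1)-n1c(cnn1)-c1cnccc1`. We begin at the pyridine ring at the far end of the aryl iodide and walk inward: a ring carbon joins the triazole ring, a nitrogen of the triazole joins the benzene ring, and at the para position of that ring C2 holds I1. The coordinates and energies were produced by the neural network potential OrbMol v2. We walk on to the metal. At the start Cu3 bears di-tert-butylbipyridine and a deprotonated pyrrolidinone. In the lactam ring the carbonyl carbon is bonded to N4, and both nitrogens of the bipyridine are bonded to Cu3. As drawn, the step is an oxidative addition of an aryl halide to a neutral copper complex. As the drawing has it, Cu3-C2 and Cu3-I1 form while C2-I1 breaks. This is a single step of the cycle, from a complex taken as formed. At the start the two drawn molecules lie together as a single complex. At the start the aryl halide lies beside the complex and is not bound to Cu3, so the barrier holds its whole approach. The complex was taken as a singlet throughout.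

The forecaster saw the drawing, the kind of step, the method and a note on the starting form, and no number. The forecaster read Cu3 as a three-coordinate, electron-rich centre, with the tert-butyl groups of the bipyridine and the anionic N4 pushing up its filled orbitals until it could donate into the carbon-iodine antibonding orbital. The para triazolyl group on the ring at C2, remote from the metal, was thought to help a little by withdrawing electrons from that acceptor. It pictured a concerted three-centre saddle point, with Cu3 approaching C2 while I1 bent towards the metal. It judged copper(III) still costly to reach, and it reasoned that a start held together by stacking or a halogen contact would add to the climb. The crowded five-coordinate end seemed unable to repay the broken carbon-iodine bond with its new bonds, which made the step uphill. From an uphill step the forecaster expected a fairly late saddle point, with Cu3-C2 almost formed and C2-I1 stretched only part of the way.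

Now we open the calculation. OrbMol v2 aims to copy ωB97M-V/def2-TZVPD, and a small network trained at this level on similar steps corrected its electronic energies. Zero-point energy is left out of the electronic energies. Values are gas-phase electronic energy, measured from the first minimum. We climb to a saddle point 32.4 kcal/mol above the start. One conformer and arrangement of the partners was followed, and a lower one is not ruled out. The guess of 26.0 kcal/mol for the barrier turned out 6.4 kcal/mol too low. We also read off a return barrier of 7.0 kcal/mol. Counted from the start, the final form is 25.4 kcal/mol higher. The forecast of 10.0 kcal/mol for end minus start turned out 15.4 kcal/mol too low.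

Now we take the distances and angles, one at a time. Cu3-I1 is 2.53 Å at the saddle and 2.50 Å at the end. Cu3-N4 passes from 1.97 Å in the transition structure to 1.89 Å at the end. At the saddle point the angle C2-Cu3-I1 is 63°, at the end 87°. At the saddle point Cu3-C2 is 2.05 Å, at the end 1.90 Å. For Cu3-C2 at the transition state the guess was 2.02 Å, 0.03 Å too short. C2-I1 passes from 2.09 Å through 2.43 Å at the transition state to 3.07 Å. On C2-I1 in the transition state the forecaster said 2.36 Å, which is 0.07 Å too short. One nitrogen of the chelating ligand is held only loosely by copper once this step has ended.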